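`F[B-:8](F)([CH2:9][CH:6]=[CH2:4])[N+:2](Cc1ccco1)=[CH2:1]`

The bond C4-C1 has to form and the bond C9-B8 has to break, and both belong to the step `F[B-:8](F)([CH2:9][CH:6]=[CH2:4])[N+:2](Cc1ccco1)=[CH2:1]>>F[B:8](F)[N:2](Cc1ccco1)[CH2:1][CH2:4][CH:6]=[CH2:9]`. As drawn, from left to right, this step is a transfer of the allyl group from boron to the imine carbon within the adduct of an allylborane with an imine, over a ring of six, giving an aminoborane. Read the drawing with care. B8 carries two fluorines, N2 and the allyl chain through C9, and it bears a formal negative charge; N2 bears a formal positive charge, the furan-bearing methylene group and the double bond to C1. In the product neither atom is charged. Along the chain, C6-C9 rises to a double bond and C4-C6 drops to a single bond, while N2-C1 drops to a single bond. At the saddle point the reacting atoms form a ring of six atoms, lying roughly as in the boat form of cyclohexane.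

What has to be known about this step? How high does the saddle point lie? From which point is that height counted? Does the number stay put under another method? What does a surrounding medium do to it? One saddle point can carry several barriers, all correct. Every number needs its terms named: here the level is ωB97M-V/def2-TZVP//B3LYP-D3(BJ)/def2-SVP in the gas phase, energies are told in electronic energy and a barrier is measured from the reactant at its lowest located minimum, save where something else is named. The calculation finds a barrier of 14.4 kcal/mol above the reactant at its lowest located minimum, in electronic energy at ωB97M-V/def2-TZVP//B3LYP-D3(BJ)/def2-SVP in the gas phase.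

A sceptic asks next about the zero, since the end of the path is a minimum of its own. The count from there gives a barrier of 14.4 kcal/mol above the minimum at the reactant end of the path, in electronic energy at ωB97M-V/def2-TZVP//B3LYP-D3(BJ)/def2-SVP in the gas phase.

Now the method: what happens when the geometries stay and the energy is taken anew? Side by side, with the saddle point and the minima on both sides kept as optimised at B3LYP-D3(BJ)/def2-SVP, the barrier in electronic energy above the reactant at its lowest located minimum in the gas phase comes to 10.2 kcal/mol at B3LYP-D3(BJ)/def2-SVP, 11.5 kcal/mol at B3LYP-D3(BJ)/def2-TZVP, 14.3 kcal/mol at ωB97X-D/6-311+G(d,p), 13.8 kcal/mol at ωB97X-D/def2-TZVP and 14.4 kcal/mol at ωB97M-V/def2-TZVP. Each of these has to be held against the level of the geometry itself. With the functional kept, going from B3LYP-D3(BJ)/def2-SVP to B3LYP-D3(BJ)/def2-TZVP//B3LYP-D3(BJ)/def2-SVP, in electronic energy in the gas phase, raises the barrier, counted from the reactant at its lowest located minimum, by 1.3 kcal/mol. With the functional exchanged, going from B3LYP-D3(BJ)/def2-SVP to ωB97X-D/6-311+G(d,p)//B3LYP-D3(BJ)/def2-SVP, in electronic energy in the gas phase, raises the barrier, counted from the reactant at its lowest located minimum, by 4.1 kcal/mol. The same functional on the other basis set remains to be checked: going from B3LYP-D3(BJ)/def2-SVP to ωB97X-D/def2-TZVP//B3LYP-D3(BJ)/def2-SVP, in electronic energy in the gas phase, raises the barrier, counted from the reactant at its lowest located minimum, by 3.6 kcal/mol.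

Does a surrounding medium move the count? At B3LYP-D3(BJ)/def2-SVP, in electronic energy, a conductor-like polarizable continuum model of acetonitrile in place of the gas phase raises the barrier, counted from the reactant at its lowest located minimum, by 3.7 kcal/mol. A second model of that solvent deserves a hearing: at B3LYP-D3(BJ)/def2-SVP, in electronic energy, the SMD (solvation model based on density) continuum model of acetonitrile in place of the gas phase raises the barrier, counted from the reactant at its lowest located minimum, by 3.9 kcal/mol. A different solvent remains to be tried: at B3LYP-D3(BJ)/def2-SVP, in electronic energy, a conductor-like polarizable continuum model of toluene in place of the gas phase raises the barrier, counted from the reactant at its lowest located minimum, by 2.1 kcal/mol. Its second model stands beside it: at B3LYP-D3(BJ)/def2-SVP, in electronic energy, the SMD (solvation model based on density) continuum model of toluene in place of the gas phase raises the barrier, counted from the reactant at its lowest located minimum, by 1.8 kcal/mol.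

Where, then, does the step lead? The path shows a -24.8 kcal/mol reaction energy between the minima at the two ends of the path, in electronic energy at B3LYP-D3(BJ)/def2-SVP in the gas phase. The step has a -25.1 kcal/mol reaction energy between the minima at the two ends of the path, in electronic energy at ωB97M-V/def2-TZVP//B3LYP-D3(BJ)/def2-SVP in the gas phase.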